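How far along its path does the saddle point of this step lie, and where does that place it among the steps of its class?

At the reactant end of the path every bond stands as drawn in the two molecules `O=c1o[cH:7][cH:5][cH:6][cH:9]1` and `CC(C)/[CH:4]=[CH:3]/[N+](=O)[O-]`, and the whole step reads `O=c1o[cH:7][cH:5][cH:6][cH:9]1.CC(C)/[CH:4]=[CH:3]/[N+](=O)[O-]>>CC(C)[C@@H:4]1[C@@H:7]2OC(=O)[C@@H:9]([CH:6]=[CH:5]2)[C@H:3]1[N+](=O)[O-]`. The step drawn here, read from left to right, is a Diels-Alder reaction of a 2-pyrone with an alkene.

The pyrone is a six-membered ring with one ring oxygen and one carbonyl carbon. Going round from that oxygen, the next atoms are C7, C5, C6 and C9, and C9 is bonded to the carbonyl carbon. Written with alternating bonds, the ring has double bonds at C5-C7 and C9-C6 and a single bond at C6-C5, and these four carbons make up the diene. Each of the four bears one hydrogen. C7 is bonded to the ring oxygen, and C9 stands next to the carbonyl group, so one end of the diene bears an oxygen and the other a carbonyl carbon.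

The alkene has two carbons, C3 and C4, each with one hydrogen. C3 bears the nitro group, drawn with a positive charge on nitrogen and a negative charge on one oxygen. C4 bears an isopropyl group, and the two groups are drawn trans across C3-C4.

Two bonds form. C9-C3 joins the ring carbon next to the carbonyl group to the carbon with the nitro group, and C7-C4 joins the ring carbon on the oxygen to the carbon with the isopropyl group. C3-C4 drops to a single bond. C9-C6 and C5-C7 drop to single bonds, and C6-C5 rises to a double bond.

No atom leaves: the product `CC(C)[C@H:4]1[C@H:3]([N+](=O)[O-])[C@@H:9]2[CH:6]=[CH:5][C@H:7]1OC2=O` has every atom of both molecules. A new ring runs through C3, C4, C7, C5, C6 and C9. C7 and C9 are bridgeheads, linked by three bridges: C5 and C6 with their double bond, C4 and C3, and the ring oxygen with the carbonyl carbon. C3 keeps the nitro group and C4 keeps the isopropyl group, on neighbouring carbons of the new ring. C3, C4, C7 and C9 are all drawn with a defined configuration.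

How far have C9-C3 and C7-C4 come at the saddle point?

A bond's progress is the share made of its change in Wiberg bond order from end to end of the path; the energies, electronic, in the gas phase, at B3LYP-D3(BJ)/def2-SVP, count from the complex of the two partners. 25.8 kcal/mol up to the saddle point, -13.8 kcal/mol from end to end of the path. The saddle point in numbers: C9-C3 2.27 Å (bond order 0.34) and C7-C4 2.10 Å (bond order 0.45). At the saddle point the two forming bonds have come 41% of their way on the mean; its class, 181 steps computed alike, has a median of 40%, with eight of ten from 37% to 43%: this step lies inside that span. Up to a reaction energy of -14.4 kcal/mol, their median, these steps make up the more downhill half, with saddle points at a median of 40%; the other half at 41%: within a point of each other: in this class the two halves do not part; this step is of the less downhill half. Its class beside two others computed alike, in the order of their median reaction energies; each gives that median and the median of how far the bonds have come at the saddle points: a 1,3-dipolar cycloaddition of a nitrone to an alkyne, 258 steps: -43.2 kcal/mol, 31%; this step's class, 181 steps: -14.4 kcal/mol, 40%; a retro-Diels-Alder loss of an alkyne from a 7-oxanorbornadiene to a furan, 224 steps: +11.2 kcal/mol, 60%. In this step's class the bonds have come within 3 points of the class's median in eight of ten or more of the steps: so much to allow for on a next step of the class. B3LYP-D3(BJ)/def2-SVP puts this step's reaction energy too high: on the same geometries ωB97M-V/def2-TZVP gives -21.6 kcal/mol. At ωB97M-V/def2-TZVP the median reaction energy for this step's class would be about -21 kcal/mol in place of -14.4 kcal/mol.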